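I start with the drawn structures and write the step down: `[H]/N=[C:7](/[N:6]=[C:1](/C)[NH2:4])[CH:5](C)C>>C[CH2:5]C.[H]/[N:4]=[C:1](\C)[N:6]=[C:7]=N`. On the left, C7 carries three neighbours: a nitrogen that is doubly bonded and holds one hydrogen, the nitrogen N6, and an isopropyl group attached through C5. C5 holds two methyl groups. N6 links C7 to C1. C1 carries a methyl group and the amino nitrogen N4, and H4 sits on N4.

Now the right side. One product is `C[CH2:5]C`, and I see that it contains C5 with the former H4 on it. The other is `[H]/[N:4]=[C:1](\C)[N:6]=[C:7]=N`, where N4 keeps one hydrogen and C7 has lost its isopropyl group. So C5-H4 forms. N4-H4 breaks. C5-C7 breaks. That makes one bond formed and two broken. In the chain between them, C1-N4 rises to a double bond, C1-N6 drops to a single bond, and C7-N6 rises to a double bond. At the saddle point the reacting atoms form a ring of six atoms: C5, H4, N4, C1, N6 and C7.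

I fix the geometry next. The saddle point and the minima on both sides were optimised at B3LYP-D3(BJ)/def2-SVP, and every other level is a single point on those geometries. What does the dispersion term do to this barrier? What does each other level do to it? How high is the barrier at each level? The level is B3LYP-D3(BJ)/def2-SVP in the gas phase and the energies are given in electronic energy, unless something else is named; a barrier is counted from the minimum at the reactant end of the path.

I take the shifts one at a time, and the dispersion term comes up now. At B3LYP-D3(BJ)/def2-SVP, in electronic energy, the D3(BJ) dispersion term moves the barrier, counted from the minimum at the reactant end of the path, by 1.0 kcal/mol, which counts as about the same. Now I change functional and basis set in one move. Set against B3LYP-D3(BJ)/def2-SVP, M06-2X/def2-TZVP//B3LYP-D3(BJ)/def2-SVP raises the barrier, counted from the minimum at the reactant end of the path, by 6.0 kcal/mol, both in electronic energy in the gas phase. I keep that basis set and change the functional once again. Set against B3LYP-D3(BJ)/def2-SVP, ωB97M-V/def2-TZVP//B3LYP-D3(BJ)/def2-SVP raises the barrier, counted from the minimum at the reactant end of the path, by 7.2 kcal/mol, both in electronic energy in the gas phase.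

I still owe the barriers themselves, and I keep the same order of levels. On the geometries optimised at B3LYP-D3(BJ)/def2-SVP, the saddle point's and those of the minima on both sides, the barrier in electronic energy above the minimum at the reactant end of the path in the gas phase comes to 73.2 kcal/mol at B3LYP-D3(BJ)/def2-SVP, 74.2 kcal/mol at B3LYP/def2-SVP, 79.2 kcal/mol at M06-2X/def2-TZVP and 80.4 kcal/mol at ωB97M-V/def2-TZVP.

Now the other end of the path. How large is the reaction energy at each level? My first entry is a 27.5 kcal/mol reaction energy in electronic energy between the minima at the two ends of the path at B3LYP-D3(BJ)/def2-SVP in the gas phase. Beside it I set a 26.0 kcal/mol reaction energy in electronic energy between the minima at the two ends of the path at B3LYP/def2-SVP//B3LYP-D3(BJ)/def2-SVP in the gas phase. Then comes a 27.3 kcal/mol reaction energy in electronic energy between the minima at the two ends of the path at M06-2X/def2-TZVP//B3LYP-D3(BJ)/def2-SVP in the gas phase. I close on a 28.2 kcal/mol reaction energy in electronic energy between the minima at the two ends of the path at ωB97M-V/def2-TZVP//B3LYP-D3(BJ)/def2-SVP in the gas phase.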